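Question: which bonds must be made and broken in the step `CC(=O)[C:1](C)=[N+:6]=[N-:7].COC[N:4]=[CH2:5]>>COC[N:4]1[N:7]=[N:6][C@:1](C)(C(C)=O)[CH2:5]1`, and what do its two sides come to in energy?

As drawn, from left to right, this step is a 1,3-dipolar cycloaddition of a diazo compound to an imine.

The bonds to be made are C1-C5 and N7-N4. C1-N6 drops to a single bond, and C5-N4 drops to a single bond as well. Two molecules stand on the left. The diazo compound `CC(=O)[C:1](C)=[N+:6]=[N-:7]` is a ketone: its diazo carbon C1 carries a methyl group and an acetyl group, and N6 and N7 form the diazo group on C1, with a formal positive charge on N6 and a formal negative charge on N7. The imine `COC[N:4]=[CH2:5]` has a methylene end, C5, and its nitrogen N4 carries a methoxymethyl group. One molecule stands on the right, `COC[N:4]1[N:7]=[N:6][C@:1](C)(C(C)=O)[CH2:5]1`. The new bond C1-C5 joins the diazo carbon to the methylene end of the imine, and the new bond N7-N4 joins the terminal nitrogen of the diazo group to the imine nitrogen. The product is a five-membered ring with three nitrogens in a row, N4, N7 and N6, and it carries no formal charge. C1 is a stereocentre in the product, drawn with one definite configuration.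

Both reaction energies are taken between the separate, relaxed molecules of the two sides, the reactant side's energy being taken off the product side's; geometries, harmonic frequencies and energies are all computed at B3LYP-D3(BJ)/def2-SVP in the gas phase; the class is one in which two molecules become one; free energies are for ideal gases at 298.15 K, each species at 1 atm. The electronic reaction energy of this step, -24.6 kcal/mol, becomes -6.8 kcal/mol in free energy: the correction amounts to +17.8 kcal/mol. +14.5 kcal/mol is the entropy term by itself: two freely moving molecules have become one, which trades translation and rotation for vibration; the remaining +3.3 kcal/mol of the correction comes from zero-point energy and thermal enthalpy. Whatever the class, over 22,021 computed steps in which two molecules become one, the largest with 28 non-hydrogen atoms, +18.1 kcal/mol is the median correction, and from +16.1 kcal/mol to +19.7 kcal/mol lie four in five; without a class to go by, the estimate is the electronic reaction energy plus 18.1 kcal/mol, give or take 2.0 kcal/mol. That margin comes from the classes counted, most of them cycloadditions, and does not hold for every class: many steps that join two molecules add only about 15 kcal/mol. +18.6 kcal/mol is the median correction of 68 counted steps of this one class; four in five of them lie from +17.5 kcal/mol to +19.5 kcal/mol; this step lies inside that range. The finer rule puts the reaction energy in free energy of a further step of the class at its electronic reaction energy plus 18.6 kcal/mol, margin 1.1 kcal/mol, as far as that range reaches from the median; such a margin covers the correction alone and says nothing of how accurate either reaction energy is. This step by the coarser rule: -6.5 kcal/mol, against -6.8 kcal/mol from the calculation, a gap of 0.3 kcal/mol, inside that rule's margin of 2.0 kcal/mol. With the class known, -24.6 kcal/mol plus 18.6 kcal/mol comes to -6.0 kcal/mol, which leaves 0.8 kcal/mol to the computed -6.8 kcal/mol, inside the class's margin of 1.1 kcal/mol; of the two the rule by the count of molecules lands nearer.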